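Question: for the step `C[C:3]1=[CH:8][CH2:7][C:6](c2ccc(C(F)(F)F)cc2)=[CH:11][CH2:4]1>>C[c:3]1[cH:8][cH:7][c:6](-c2ccc(C(F)(F)F)cc2)[cH:11][cH:4]1.[H][H]`, which bonds change, where does the transition state lie, and how high is the barrier?

Answer: the methyl group stands on C3, next to C4, and the aryl ring with the trifluoromethyl group stands on C6, next to C7. C4 carries H4 and C7 carries H7, and neither of these two carbons bears a substituent. The central ring has six atoms. C3 is double-bonded to C8 and C6 is double-bonded to C11, while C4 and C7 are the saturated ring positions between them. As drawn, from left to right, this step is a loss of dihydrogen from a cyclohexa-1,4-diene to an arene. As drawn, H7-C7 breaks, C4-H4 breaks and H7-H4 forms, and the six ring atoms end up in an arene ring.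

From the structures one would expect electrons to move in a closed loop through the two carbon-hydrogen bonds and one of the two ring double bonds. The forecaster reasoned that no radical intermediate would be needed, and that the path would run in one stage. The forecaster expected the two carbon-hydrogen bonds to stretch almost in step. The hydrogen-hydrogen bond should become substantial only once both were well extended, so C4-H4 would change before H7-H4. The forecaster reasoned that the overall energy change should be modest, so the transition state should be central. The barrier should come from the long way that the two hydrogens would have to travel to meet.

Now to the path. Unless something else is named, an energy here is an electronic energy at B3LYP-D3(BJ)/def2-SVP in the gas phase, and a barrier is counted from the minimum at the reactant end of the path. By bond order is meant the Wiberg bond order in the IAO basis, by charge the IAO charge.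

Start with H4 and H7: at 2% of the stretch of the path in which the bonds change the electronic energy at B3LYP-D3(BJ)/def2-SVP in the gas phase is 20.7 kcal/mol above the minimum at the reactant end of the path, with H7-H4 at 1.62 Å (bond order 0.04), H7-C7 at 1.15 Å (0.87), C4-H4 at 1.15 Å (0.86).

Where does the transition state lie? The transition state lies at 36% of the stretch of the path in which the bonds change. The climb to that point comes out as a barrier of 46.3 kcal/mol in electronic energy above the minimum at the reactant end of the path at B3LYP-D3(BJ)/def2-SVP in the gas phase. Next to it stands a barrier of 50.0 kcal/mol in electronic energy above the minimum at the reactant end of the path at ωB97M-V/def2-TZVP//B3LYP-D3(BJ)/def2-SVP in the gas phase. On the height, the blind forecast of 43.0 kcal/mol for the barrier in electronic energy above the minimum at the reactant end of the path at B3LYP-D3(BJ)/def2-SVP in the gas phase was 3.3 kcal/mol too low. The blind forecast that the transition state would be central holds: judged by how far the bond changes have come, the transition state is central. As for the shape of the path, the forecast that the path would run in one stage holds: the path has a single stage.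

Do C4-H4 and H7-C7 change together or one after the other? Along the path C4-H4 and H7-C7 change together. Concerning the sequence, the blind forecast that C4-H4 would change before H7-H4 along the path stays open: the calculation does not settle it.

Turn then to H7-H4: at 74% of the stretch of the path in which the bonds change the electronic energy at B3LYP-D3(BJ)/def2-SVP in the gas phase is 32.1 kcal/mol above the minimum at the reactant end of the path, with H7-H4 at 0.78 Å (bond order 0.86), H7-C7 at 1.90 Å (0.10), C4-H4 at 1.91 Å (0.10). At 74% of that stretch the path is not yet at its end: the energy there lies 33.7 kcal/mol above the minimum at the product end of the path. The calculation gives a reaction energy of -1.6 kcal/mol in electronic energy between the minima at the two ends of the path at B3LYP-D3(BJ)/def2-SVP in the gas phase.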